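Notes to self on the allyl cyanate case, forecast set against the calculation. Looking at the structures, the forecaster thought at once of a sigmatropic shift that turns a cyanate into an isocyanate. The reactant is `C=C[C@H](OC#N)c1cccnc1` and the product is `O=C=NC/C=C\c1cccnc1`; with labels the whole thing is `c1cncc([C@H:2]([CH:9]=[CH2:6])[O:3][C:4]#[N:5])c1>>c1cncc(/[CH:2]=[CH:9]\[CH2:6][N:5]=[C:4]=[O:3])c1`.

What the drawings alone say. C2 carries the pyridyl ring, the vinyl group and the cyanate oxygen O3. The bond O3-C2 breaks. The bond N5-C6 forms at the terminal alkene carbon. C2-C9 rises to a double bond, and C9-C6 drops to a single bond. Within the cyanate group, C4-O3 rises to a double bond, and the triple bond between N5 and C4 is drawn as a double bond in the product. The reacting atoms C2, O3, C4, N5, C6 and C9 make up a ring of six atoms at the transition state. The new alkene in the product is drawn cis.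

Now the forecaster's chain of thought, kept short. The forecaster reasoned that an isocyanate group is much more stable than a cyanate group, so the step should release a lot of energy. From that it expected a saddle point close to the reactant side of the path. The forecaster argued that the pyridyl ring on C2 could take up positive character as the carbon-oxygen bond loosens, so the breaking should run ahead of the making. It also expected the ring to conjugate with the developing C2-C9 double bond, which should make the climb easier. Against this, the forecaster thought that the cis alkene would force an unfavourable arrangement of the six-atom array, and that this would cost some energy relative to a path to the trans alkene. Weighing the two, it guessed a barrier somewhat above what an easy rearrangement of this kind would need. For the geometry, it expected the carbon-oxygen bond to be stretched only moderately, and it expected the nitrogen-carbon contact to be still long.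

On to the optimised saddle point, geometry to start with. The breaking bond begins with O3-C2 measuring 1.49 Å at the reactant end of the path, and the saddle point has O3-C2 measuring 2.04 Å at the transition state. The forecast of 1.95 Å for O3-C2 is 0.09 Å shorter than the calculated value and counts as a hit. For the other bond the same structure shows N5-C6 measuring 2.58 Å, against N5-C6 measuring 1.43 Å at the product end of the path. On this distance, the blind forecast of 2.25 Å for N5-C6 at the transition state is 0.33 Å shorter than the calculated value. The structure is a proper saddle point with a single imaginary frequency of 217i cm-1. Within that mode, of the stretching of the two forming and breaking bonds in the imaginary mode, O3-C2 makes up 54%, and of the stretching of the two forming and breaking bonds in the imaginary mode, N5-C6 makes up 46%.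

Next question: how far have the bonds come at that point? A convention to note: the charges are IAO charges and the bond orders are of Wiberg's kind, in the IAO basis, at B3LYP-D3(BJ)/def2-SVP. The two bonds that are made and broken show a bond order of 0.34 for O3-C2 at the transition state and a bond order of 0.13 for N5-C6. As shares of the whole change, O3-C2 has made 59% of its change in bond order, while N5-C6 has made 13% of its change in bond order. Around the rest of the ring I find a bond order of 1.29 for C2-C9 and a bond order of 1.66 for C9-C6, and on the cyanate side a bond order of 1.48 for C4-O3 and a bond order of 2.43 for N5-C4. Along the path N5-C6 lags behind O3-C2, and along the path the bonds change in one stage. Averaged, the two forming and breaking bonds have made 36% of their change in bond order on average at the transition state. Where the saddle point lies on the path: the blind forecast that the transition state would be early holds: the saddle point is early.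

Energies close the notes. The convention, written down once: barriers are counted from the reactant at its lowest located minimum; unless something else is named they are given in electronic energy, in the gas phase, at B3LYP-D3(BJ)/def2-TZVP//B3LYP-D3(BJ)/def2-SVP. The step as a whole comes with a -31.1 kcal/mol reaction energy in electronic energy between the separate, relaxed molecules of the two sides at B3LYP-D3(BJ)/def2-TZVP//B3LYP-D3(BJ)/def2-SVP in the gas phase. The medium matters as follows: going from the gas phase to the SMD (solvation model based on density) continuum model of toluene at B3LYP-D3(BJ)/def2-SVP, in electronic energy, lowers the barrier, counted from the reactant at its lowest located minimum, by 1.6 kcal/mol. In the other solvent model I care about, going from the gas phase to the SMD (solvation model based on density) continuum model of acetonitrile at B3LYP-D3(BJ)/def2-SVP, in electronic energy, lowers the barrier, counted from the reactant at its lowest located minimum, by 2.7 kcal/mol. Worth keeping for later is the spread over functionals: two of them give a barrier in electronic energy above the reactant at its lowest located minimum at M06-2X/6-311+G(d,p)//B3LYP-D3(BJ)/def2-SVP in the gas phase that comes to 19.5 kcal/mol and a barrier in electronic energy above the reactant at its lowest located minimum at ωB97X-D/def2-SVP//B3LYP-D3(BJ)/def2-SVP in the gas phase that comes to 19.2 kcal/mol. The reference value for these notes is a barrier in electronic energy above the reactant at its lowest located minimum at B3LYP-D3(BJ)/def2-TZVP//B3LYP-D3(BJ)/def2-SVP in the gas phase that comes to 10.2 kcal/mol. The blind forecast of 23.0 kcal/mol for the barrier in electronic energy above the reactant at its lowest located minimum at B3LYP-D3(BJ)/def2-TZVP//B3LYP-D3(BJ)/def2-SVP in the gas phase lies 12.8 kcal/mol over the calculated value.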